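How high is the barrier for this step? I turn to the drawing.

`[CuH:3]<-1(<-[C:4]2N(C(=C(C)N2C)C)C)<-[CH:1](CN([C@@H]2c3c(cccc3)C(C2)=O)[C@@H]2CCCc3ccccc32)=[CH2:5]1>>[Cu:3]([C@@H:1](CN([C@H]1c2ccccc2CCC1)[C@H]1CC(=O)c2c1cccc2)[CH3:5])<-[C:4]1N(C)C(=C(C)N1C)C`

I begin with what sits on the metal. At the start Cu3 holds a tetramethyl imidazolylidene carbene. Its C4 lies between two ring nitrogens. Cu3 also carries H3 and holds the C1-C5 alkene side-on. C5 is the terminal methylene carbon. C1 bears a short chain ending in a tertiary amine, and that nitrogen carries two benzo-fused rings, one a five-membered ketone ring, the other a six-membered carbon ring. The step is the shift of a hydride from copper to the end carbon of a bound alkene. By the drawing, C5-H3 forms while Cu3-H3 and Cu3-C5 break.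

Which end of the alkene takes H3? The drawing fixed the direction of addition, the calculation did not find it, and the direction that puts Cu3 on C5 is not told here. Does the ketone compete? No other reactive group of the molecule was tried. Which spin state do I work with? The complex was taken as a singlet at all three points. The geometries and energies were obtained with a neural network potential, OrbMol v2; OrbMol v2 imitates ωB97M-V/def2-TZVPD, and a small network taught at this level on similar steps corrected energies and geometries alike.

Now I look at the shape. First I follow H3 as it leaves copper. Cu3-H3 moves from 1.57 Å in the reactant form to 1.61 Å in the transition state. Then I follow it onto the end carbon. C5-H3 moves from 1.57 Å at the transition state to 1.09 Å in the product form. Next I watch the link between the metal and that carbon. Cu3-C5 moves from 2.00 Å in the reactant form to 2.01 Å at the saddle point and to 2.96 Å in the product form. What happens to the alkene link? In the reactant form C1-C5 is 1.39 Å, at the saddle point 1.46 Å, in the product form 1.53 Å. Where does copper end up? In the product form Cu3-C1 stands at 1.95 Å. Does the carbene stay on? Cu3-C4 is 1.91 Å in the transition structure and 1.93 Å in the product form.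

Now I turn to the energies. Gas-phase electronic energy is meant, counted from the starting form. I find a saddle point 14.5 kcal/mol above the start. The path was followed from a single starting conformer. What does the whole step give? The step ends 19.5 kcal/mol below its start. I add one last note. Electronic energies include no zero-point energy, and a hydrogen moves in this step.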